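`C[C:5]([C:8](=O)[CH2:1]O)=[C:7](C)C`

Make C1-C7, break C1-C8, in this reaction: `C[C:5]([C:8](=O)[CH2:1]O)=[C:7](C)C>>C[C:5](=[C:8]=O)[C:7](C)(C)[CH2:1]O`. The class of this step gathers steps that start from one molecule, drawn from two public data sets and recomputed at one level, in each of which, as here, a carbon-carbon bond forms, a carbon-carbon bond breaks, a carbon-carbon single bond becomes a double bond and a carbon-carbon double bond becomes a single bond. For the class it counts which bonds change and which of them share an atom, nothing else in the molecule; no member has more than 10 non-hydrogen atoms.

Start with the reactant, an open-chain ketone with a carbon-carbon double bond right beside the carbonyl group. C8 is the carbonyl carbon, and its three neighbours are the oxygen, C1 and C5. C1 is a methylene end bearing a hydroxyl group, and C8 is its one carbon neighbour. C5 carries a methyl group and is double-bonded to C7. C7 carries two methyl groups, which makes that double bond tetrasubstituted. Neither structure has a formal charge, and no ring is drawn in either.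

Now the changes, all in the same step. C1-C8 breaks and C1-C7 forms: the hydroxymethyl group has changed carbons. C5-C7 drops to a single bond. C8-C5 rises to a double bond. At the saddle point C1, C5, C7 and C8 make up a ring of four atoms.

The product is a ketene, an isomer of the reactant. C8 now has two neighbours, the oxygen and C5, with a double bond to each. C5 bears its methyl group and C7. C7 is a quaternary carbon, bearing C1 as its new substituent.

Both barriers count from the minimum at the reactant end of the path, at B3LYP-D3(BJ)/def2-SVP, with geometries and harmonic frequencies of that level, as an ideal gas at 298.15 K and 1 atm; in this class one molecule passes through the saddle point. A Gibbs free energy of activation adds to the electronic barrier the changes in zero-point energy, thermal enthalpy and, times minus the temperature, entropy. This step's barrier goes from 76.5 kcal/mol in electronic energy to 74.6 kcal/mol in free energy: by -1.9 kcal/mol. Counted over 812 of the class's steps, the correction has a median of -2.1 kcal/mol; the middle four fifths reach from -3.8 kcal/mol to -0.1 kcal/mol; the step told here lies inside that range. Taking 2.1 kcal/mol off the electronic barrier of each of these steps gave the one in free energy to within 2.0 kcal/mol in at least four cases in five: the margin to keep. 76.5 kcal/mol less 2.1 kcal/mol leaves 74.4 kcal/mol; computed: 74.6 kcal/mol; the gap, 0.2 kcal/mol, lies inside the margin.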